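A: Start from the drawing, `C[C@H]1[NH:8][C@@:7]1(C#N)[CH3:4]`. A three-membered ring holds N8, C7 and a carbon that bears a methyl group. C7 carries the cyano group and the methyl carbon C4. N8 carries one hydrogen.

B: And the product?

A: `C[C@H]1[NH+:8]([CH3:4])[C-:7]1C#N`. C7-C4 breaks and N8-C4 forms. The methyl group moves from the ring carbon to the neighbouring ring nitrogen, which leaves a formal negative charge on C7 and a formal positive charge on N8.

B: What would one expect of such a shift, from the structures alone?

A: The forecaster pictured the methyl group bridging C7 and N8 at the saddle point. It reasoned that the accepting nitrogen offers no low-lying empty orbital, so the migration should be intrinsically difficult. The cyano group was expected to steady the charge developing on C7. The forecaster thought that the charge-separated product would push the barrier up. The forecaster argued that the methyl group would sit nearer to the nitrogen than in a symmetric bridge. It reasoned that the forming bond would still be away from its final length while the breaking bond would have given up its order, so it expected the cleavage from C7 to be the more advanced change.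

B: Then the geometry. Where does the methyl carbon sit?

A: The optimised saddle point has 1.84 Å for N8-C4 and 2.01 Å for C7-C4 at the transition state. For the forming bond, the forecast of 2.05 Å for N8-C4 is 0.21 Å longer than the calculated value. The forecast of 2.15 Å for C7-C4 is 0.14 Å longer than the calculated value and counts as a hit.

B: How far has each bond come?

A: A convention to begin with: charges are IAO charges and bond orders are Wiberg bond orders in the IAO basis. On that scale N8-C4 has covered 51% of the way to its product bond order at the transition state, and C7-C4 has covered 58% of the way to its product bond order. As to position, the transition state is central.

B: And which of the two is further along?

A: The blind forecast that C7-C4 would be further along than N8-C4 at the transition state has the numbers leaning its way: they put C7-C4 ahead, though not by enough on every measure for a firm call.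

B: Now the height. By what convention?

A: Note that unless something else is named, an energy here is an electronic energy at B3LYP-D3(BJ)/def2-SVP in the gas phase, and a barrier is counted from the minimum at the reactant end of the path. The calculation finds a 99.0 kcal/mol barrier in electronic energy above the minimum at the reactant end of the path at B3LYP-D3(BJ)/def2-SVP in the gas phase.

B: And where does the step end?

A: The ylide end of the path corresponds to a 44.3 kcal/mol reaction energy in electronic energy between the minima at the two ends of the path at B3LYP-D3(BJ)/def2-SVP in the gas phase.

B: Which leaves the height against the estimate.

A: On the climb, the blind forecast of 62.0 kcal/mol for the barrier in electronic energy above the minimum at the reactant end of the path at B3LYP-D3(BJ)/def2-SVP in the gas phase lies 37.0 kcal/mol under the calculated value.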